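Let us put the step on the board and stand back from it: `N#C[S@@:5](=[O:6])[S:2][CH:1]1CCCC1>>N#C[S:5][OH:6].C1CC[C:1](=[S:2])C1`. The forecaster reasoned that the oxygen O6 on S5 would reach back over S2 and pluck H1 from C1.

As drawn, from left to right, this step is a syn elimination of a thiosulfinate over five centres, giving a thiocarbonyl compound and a sulfenic acid.

Let us read the drawing slowly. On the left, S5 carries the cyano group, the oxygen O6 and the sulfur S2. S2 is bonded to C1, a member of a five-membered carbon ring, and C1 bears H1. On the right, the former H1 is bonded to O6, and S5 still carries the cyano group. In the drawing H1-O6 forms, H1-C1 breaks and S2-S5 breaks. C1-S2 rises to a double bond and S5-O6 drops to a single bond.

Three things on the board call for an estimate: the height of the barrier, the lengths of the changing bonds and the look of the transition state. Take the barrier. The forecaster reasoned that the cyano group on S5 would lower the basicity of O6 somewhat. That should work against taking H1 from C1. The forecaster argued that the same group would weaken and polarize the S2-S5 bond. That should help the cleavage and stabilize the departing fragment. The forecaster thought that a sulfur-sulfur bond should be easier to break than a carbon-sulfur bond. That difference would pull the barrier down. The forecaster judged that the balance of these effects would fix the height of the barrier.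

Now the geometry. The forecaster pictured H1 roughly midway between C1 and O6 at the transition state. It expected the forming H1-O6 bond to be stretched there and the S2-S5 bond to be lengthened from its normal value. The forecaster reasoned that the bond orders should be roughly midway through their exchange, so the transition state should be central.

With those estimates on the board, we turn to the calculation. It locates a saddle point with a single imaginary frequency of 758i cm-1, and the reacting atoms form a ring of five atoms there. The path runs in one stage. What moves in the imaginary mode? H1-O6 makes up 54% of the stretching of the three forming and breaking bonds in the imaginary mode, while H1-C1 makes up 46% of the stretching of the three forming and breaking bonds in the imaginary mode. S2-S5 makes up 0% of the stretching of the three forming and breaking bonds in the imaginary mode.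

Let us follow the hydrogen across the ring. On the carbon side we write down H1-C1 measuring 1.10 Å at the reactant end of the path and then H1-C1 measuring 1.28 Å at the transition state. On the oxygen side the saddle point has H1-O6 measuring 1.32 Å. The forecast of 1.35 Å for H1-O6 came out 0.03 Å too long, which counts as a hit. The other end of the path has H1-O6 measuring 1.00 Å at the product end of the path.

Now the sulfur-sulfur bond, on the opposite edge of the ring. Here we write down S2-S5 measuring 2.19 Å at the reactant end of the path and then S2-S5 measuring 2.62 Å at the transition state. The forecast of 2.60 Å for S2-S5 came out 0.02 Å too short, which counts as a hit.

Distances are one measure, and we also want a measure of bonding. For the next numbers, bond orders are Wiberg bond orders in the IAO basis and charges are IAO charges, at B3LYP-D3(BJ)/def2-SVP. The saddle point carries H1-O6 with a bond order of 0.36 at the transition state, H1-C1 with a bond order of 0.51 and S2-S5 with a bond order of 0.37. The bond order of S2-S5 at the transition state, 0.37, is smaller than that of H1-C1, 0.51. The two remaining edges of the ring that concern us have C1-S2 with a bond order of 1.33 at the transition state and S5-O6 with a bond order of 1.13.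

How far has each bond travelled? H1-O6 has covered 47% of the way to its product bond order, H1-C1 has covered 44% of the way to its product bond order, and S2-S5 has covered 53% of the way to its product bond order. H1-O6 and H1-C1 are about equally far along at the transition state. On average the three forming and breaking bonds stand at 48% of their change in bond order at the transition state, with a synchronicity of 0.95 at the transition state. The blind forecast that the transition state would be central holds: the saddle point is central.

We pencil the charges in beside the atoms, each with its reactant value beside it. The sulfur that bears the cyano group has 1.04 e on S5 at the reactant end of the path and then 0.79 e on S5 at the transition state. The oxygen has -0.77 e on O6 at the reactant end of the path and then -0.64 e on O6 at the transition state. The migrating hydrogen has 0.15 e on H1 at the reactant end of the path and then 0.23 e on H1 at the transition state.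

That leaves the energies, the last column on our board. Unless the sentence names something else, read every energy as electronic energy at ωB97M-V/def2-TZVP on geometries from B3LYP-D3(BJ)/def2-SVP in the gas phase and every barrier as measured from the minimum at the reactant end of the path. The calculation gives the whole step a -5.9 kcal/mol reaction energy at ωB97M-V/def2-TZVP//B3LYP-D3(BJ)/def2-SVP in the gas phase, in electronic energy, between the minima at the two ends of the path. In the calculation the climb to the saddle point comes out as a 26.7 kcal/mol barrier at ωB97M-V/def2-TZVP//B3LYP-D3(BJ)/def2-SVP in the gas phase, in electronic energy, above the minimum at the reactant end of the path. The blind forecast of 27.0 kcal/mol for the barrier in electronic energy above the minimum at the reactant end of the path at ωB97M-V/def2-TZVP//B3LYP-D3(BJ)/def2-SVP in the gas phase came out 0.3 kcal/mol too high, which counts as a hit.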